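In the step `COC(=O)[c:8]1o[cH:9][cH:3][cH:6]1.c1coc(C[CH:4]=[O:5])n1>>COC(=O)[C@:8]12O[C@H:9]([CH:3]=[CH:6]1)[C@H:4](Cc1ncco1)[O:5]2`, the ester group sits on C8 of the five-membered oxygen ring, while C9, the ring carbon on the opposite side of the ring oxygen, carries a hydrogen. C3 and C6 carry hydrogens too. In the other molecule, C4 is the aldehyde carbon, double-bonded to O5, and a methylene group joins C4 to the oxazole ring.

Two bonds form, C9-C4 and C8-O5, and they join the two molecules. C4-O5 drops to a single bond. Within the oxygen ring as drawn, C9-C3 and C6-C8 each drop to a single bond, and C3-C6 rises to a double bond. In the product, C8 bears the ester group, the ring oxygen and O5.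

As drawn, from left to right, this step is a hetero-Diels-Alder reaction of a diene with a heterodienophile.

The saddle point and the minima on both sides were optimised at B3LYP-D3(BJ)/def2-SVP, and each further level discussed here is a single point on those geometries. At the saddle point, the reacting atoms form a ring of six atoms, and the transition state is endo. How high is the barrier, what is the reaction energy, and how far does each number differ from level to level?

The level is B3LYP-D3(BJ)/def2-SVP in the gas phase, the energies are given in electronic energy and a barrier is counted from the separated molecules, unless something else is named. The calculation arrives at a 22.8 kcal/mol barrier at B3LYP-D3(BJ)/def2-SVP in the gas phase, in electronic energy, above the separated molecules. For the step as a whole, it has a 9.4 kcal/mol reaction energy at B3LYP-D3(BJ)/def2-SVP in the gas phase, in electronic energy, between the separate, relaxed molecules of the two sides.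

The opening single point changes the basis set alone. It yields a 21.5 kcal/mol barrier at B3LYP-D3(BJ)/6-31G(d)//B3LYP-D3(BJ)/def2-SVP in the gas phase, in electronic energy, above the separated molecules. The two sides of the step are then separated by a 7.7 kcal/mol reaction energy at B3LYP-D3(BJ)/6-31G(d)//B3LYP-D3(BJ)/def2-SVP in the gas phase, in electronic energy, between the separate, relaxed molecules of the two sides. Going from B3LYP-D3(BJ)/def2-SVP to B3LYP-D3(BJ)/6-31G(d)//B3LYP-D3(BJ)/def2-SVP, in electronic energy in the gas phase, lowers the barrier, counted from the separated molecules, by 1.3 kcal/mol.

Two further levels share one functional and differ in basis set. The pair begins with a 23.6 kcal/mol barrier at ωB97X-D/def2-SVP//B3LYP-D3(BJ)/def2-SVP in the gas phase, in electronic energy, above the separated molecules, and the step as a whole carries a 4.5 kcal/mol reaction energy at ωB97X-D/def2-SVP//B3LYP-D3(BJ)/def2-SVP in the gas phase, in electronic energy, between the separate, relaxed molecules of the two sides. Going from B3LYP-D3(BJ)/def2-SVP to ωB97X-D/def2-SVP//B3LYP-D3(BJ)/def2-SVP, in electronic energy in the gas phase, moves the barrier, counted from the separated molecules, by 0.8 kcal/mol: the two values count as about the same. Its partner level supplies a 26.8 kcal/mol barrier at ωB97X-D/def2-TZVP//B3LYP-D3(BJ)/def2-SVP in the gas phase, in electronic energy, above the separated molecules. The whole step there carries an 8.4 kcal/mol reaction energy at ωB97X-D/def2-TZVP//B3LYP-D3(BJ)/def2-SVP in the gas phase, in electronic energy, between the separate, relaxed molecules of the two sides. Going from B3LYP-D3(BJ)/def2-SVP to ωB97X-D/def2-TZVP//B3LYP-D3(BJ)/def2-SVP, in electronic energy in the gas phase, raises the barrier, counted from the separated molecules, by 4.0 kcal/mol.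

One functional remains to be examined. On the same geometries, the remaining level supplies a 25.5 kcal/mol barrier at M06-2X/def2-TZVP//B3LYP-D3(BJ)/def2-SVP in the gas phase, in electronic energy, above the separated molecules. For the step as a whole, the entry is a 5.7 kcal/mol reaction energy at M06-2X/def2-TZVP//B3LYP-D3(BJ)/def2-SVP in the gas phase, in electronic energy, between the separate, relaxed molecules of the two sides. Going from B3LYP-D3(BJ)/def2-SVP to M06-2X/def2-TZVP//B3LYP-D3(BJ)/def2-SVP, in electronic energy in the gas phase, raises the barrier, counted from the separated molecules, by 2.7 kcal/mol.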